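Seeing the structures, the forecaster thought of a fragmentation in which a carbon-carbon bond is cut, a small ring closes and a hydrogen changes places, all within one cyclic arrangement. The starting material is `NC(O)CCN=O`, and with labels on the reacting atoms it reads `O[CH:3]([NH2:1])[CH2:7]C[N:8]=[O:9]`. C3 carries a hydroxyl group and the amino nitrogen N1, and the chain runs from C3 through C7 and one further methylene to the nitroso group. Four bonds must change as drawn. C3-C7 breaks. C7-N8 forms and closes a three-membered ring. N1-H1 breaks, and O9-H1 forms on the nitroso oxygen. What leaves is `[H]/N=C\O`, and what remains is `ON1CC1`.

The forecaster reasoned that cutting an unactivated carbon-carbon single bond should be costly. It reasoned that the double-bond character growing between C3 and N1 would pay back only part of that cost, since the hydroxyl and amino groups on C3 were thought to give some push and no great deal of it. The closing of the small ring was expected to be awkward as well, and the forecaster argued that the cyclic arrangement would force the hydrogen shift and the ring closure into an uncomfortable geometry. From all this the forecaster concluded that the climb should be a hard one. The forecaster judged that the two fragments would be no more stable than the starting material, so it expected a saddle point looking like the products. In the forecaster's view the new ring bond would already be drawn in by then. The forecaster pictured the migrating hydrogen as sitting between nitrogen and oxygen, with its old bond to nitrogen expected to be clearly stretched.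

Now to the calculation. It finds a transition state in which the reacting atoms form a ring of six, with a single imaginary frequency of 512i cm-1. The four distances that matter come out as 1.96 Å for C7-N8 and 1.44 Å for O9-H1 and 2.44 Å for C3-C7 and 1.11 Å for N1-H1 at the transition state. For reference, the starting geometry has C3-C7 measuring 1.53 Å at the reactant end of the path and N1-H1 measuring 1.02 Å. On the other side the calculation gives C7-N8 measuring 1.46 Å at the product end of the path and O9-H1 measuring 0.99 Å.

Distances are one way of asking how much has happened, and bond orders are another. A word on definitions: bond orders are Wiberg bond orders in the IAO basis and charges are IAO charges, at B3LYP-D3(BJ)/def2-SVP. For the carbon skeleton, C3-C7 stands at 74% of its change in bond order at the transition state, and C7-N8 stands at 50% of its change in bond order. For the hydrogen, N1-H1 stands at 32% of its change in bond order, and O9-H1 stands at 32% of its change in bond order. Between the two kinds of event, at the transition state, N1-H1 is less advanced than C3-C7. Over the set, on average the four forming and breaking bonds stand at 47% of their change in bond order at the transition state. As for the course of the whole event, along the path the bonds change in one stage. The motion across the top is a separate matter: O9-H1 makes up 63% of the stretching of the four forming and breaking bonds in the imaginary mode.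

Next comes the cost. On conventions, energies are given in electronic energy at ωB97M-V/def2-TZVP//B3LYP-D3(BJ)/def2-SVP in the gas phase, unless something else is named, and a barrier is counted from the minimum at the reactant end of the path. The calculation gives a barrier of 62.3 kcal/mol in electronic energy above the minimum at the reactant end of the path at ωB97M-V/def2-TZVP//B3LYP-D3(BJ)/def2-SVP in the gas phase. For the change from one end to the other it gives a reaction energy of 13.3 kcal/mol in electronic energy between the minima at the two ends of the path at ωB97M-V/def2-TZVP//B3LYP-D3(BJ)/def2-SVP in the gas phase.

That leaves the verdicts, item by item. On the height of the climb: the blind forecast of 52.0 kcal/mol for the barrier in electronic energy above the minimum at the reactant end of the path at ωB97M-V/def2-TZVP//B3LYP-D3(BJ)/def2-SVP in the gas phase came out 10.3 kcal/mol too low. On where the saddle point lies: the blind forecast that the transition state would be late does not hold: the saddle point is central. On the ring-closing bond: the blind forecast of 2.05 Å for C7-N8 at the transition state came out 0.09 Å too long, which counts as a hit. On the bond from nitrogen to the migrating hydrogen: the forecast of 1.30 Å for N1-H1 came out 0.19 Å too long.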